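Notes to self on this step. The forecaster saw the structures, the bonds that change, the level and the medium, and it saw no number of the calculation. My notes start from the same drawing.

The step as drawn: `C[C@H]1[C@H]([N+](=O)[O-])[C@@:4]2(C)[N:6]=[N:3][C@@H:1]1[N:5]=[N:2]2>>C[C@H]1[C@H]([N+](=O)[O-])[C:4](C)=[N:6][N:3]=[CH:1]1.[N:5]#[N:2]`.

As drawn, from left to right, this step is a retro-Diels-Alder loss of dinitrogen from the bicyclic adduct of an azine and an alkene.

Reading the left side: C4 and C1 are bridgeheads, and three two-atom bridges link them. One bridge is N2 and N5, joined by a double bond. The second is N6 and N3, also joined by a double bond. The third is a pair of carbons, one carrying a nitro group and the other a methyl group. The nitro carbon is bonded to C4, and the methyl-bearing carbon is bonded to C1. C4 has a methyl group of its own, while C1 has a hydrogen. On the right side, N2 and N5 have left as a free molecule of dinitrogen. What stays is a six-membered ring of C4, N6, N3, C1 and the two carbons of the third bridge. Going across the arrow, C4-N2 and N5-C1 break, and N2-N5 rises to a triple bond. C4-N6 and C1-N3 each rise to a double bond, and N3-N6 drops to a single bond.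

Now the reasoning from the drawing alone. The forecaster reasoned that the loss of dinitrogen should be strongly favourable. It expected that pull to place the transition state early, close to the reactant. The forecaster argued that the carbon-nitrogen double bonds developing at C4 and C1 should lower the barrier. The forecaster reasoned that a quaternary bridgehead like C4 should tolerate partial positive or radical character better than C1. It expected C4-N2 to be slightly the longer of the two breaking bonds at the transition state. Both bonds would still be stretched only in keeping with a reactant-like geometry.

Energies next. Energies are given in electronic energy at ωB97M-V/def2-TZVP//B3LYP-D3(BJ)/def2-SVP in the gas phase, unless something else is named, and a barrier is counted from the reactant at its lowest located minimum. Between the two sides of the arrow the calculation puts a -37.8 kcal/mol reaction energy in electronic energy between the separate, relaxed molecules of the two sides at ωB97M-V/def2-TZVP//B3LYP-D3(BJ)/def2-SVP in the gas phase. How high is the pass on the way there? The climb comes out as a barrier of 11.9 kcal/mol in electronic energy above the reactant at its lowest located minimum at ωB97M-V/def2-TZVP//B3LYP-D3(BJ)/def2-SVP in the gas phase. The blind forecast of 22.0 kcal/mol for the barrier in electronic energy above the reactant at its lowest located minimum at ωB97M-V/def2-TZVP//B3LYP-D3(BJ)/def2-SVP in the gas phase was 10.1 kcal/mol too high.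

The saddle point carries a single imaginary frequency of 516i cm-1, and the path runs in one stage.

Now the two breaking bonds, one at a time. How far does the carbon-nitrogen bond at C4 stretch? The optimised structures have C4-N2 measuring 1.49 Å at the reactant end of the path and C4-N2 measuring 1.84 Å at the transition state. The forecast of 2.05 Å for C4-N2 was 0.21 Å too long.

And the bond at C1? Along the path the calculation has N5-C1 measuring 1.47 Å at the reactant end of the path and N5-C1 measuring 1.77 Å at the transition state. The forecast of 1.97 Å for N5-C1 was 0.20 Å too long.

The motion at the saddle point itself comes next: C4-N2 makes up 50% of the stretching of the two breaking bonds in the imaginary mode, and N5-C1 makes up 50% of the stretching of the two breaking bonds in the imaginary mode.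

Then the electrons. Bond orders are Wiberg bond orders in the IAO basis and charges are IAO charges, at B3LYP-D3(BJ)/def2-SVP. The two breaking bonds stand at a bond order of 0.54 for C4-N2 at the transition state and a bond order of 0.60 for N5-C1. The departing pair of nitrogens has a bond order of 2.34 for N2-N5. Inside the ring that stays, the saddle point has a bond order of 1.26 for C4-N6, a bond order of 1.26 for C1-N3 and a bond order of 1.55 for N3-N6.

The charges on the departing nitrogens go beside each other, atom by atom. The calculation has N2 with a charge of -0.11 e at the reactant end of the path and N2 with a charge of -0.05 e at the transition state. Its partner shows N5 with a charge of -0.09 e at the reactant end of the path and N5 with a charge of -0.03 e at the transition state.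

Last question: where on the path does the saddle point sit? C4-N2 has covered 44% of the way to its product bond order, and N5-C1 has covered 39% of the way to its product bond order. The two breaking bonds have made 41% of their change in bond order on average. The blind forecast that the transition state would be early does not hold: the transition state is central.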